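Which atoms of these two molecules join, and what does each reacting atom carry in the molecule that results?

Start with the groups that sit on the reacting atoms in the reaction as drawn: `Cl[C:7]([CH:8]=[C:10]=[O:3])=[O:6].FC(F)(F)[C:4]#[CH:1]>>FC(F)(F)[c:4]1[o:6][c:7](Cl)[cH:8][c:10](=[O:3])[cH:1]1`. In `Cl[C:7]([CH:8]=[C:10]=[O:3])=[O:6]`, C7 bears a chlorine and a doubly bonded oxygen, O6, and a single bond joins it to C8. C8 bears one hydrogen and is doubly bonded to C10, and C10 is in turn doubly bonded to O3. The ketene unit C8, C10, O3 therefore has the acid chloride carbon C7 directly beside it. In `FC(F)(F)[C:4]#[CH:1]`, a triple bond joins C4 and C1; C4 bears the trifluoromethyl group and C1 bears a hydrogen.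

The step drawn here, read from left to right, is a [4+2] cycloaddition of an alpha-oxoketene with an alkyne to a 4H-pyran-4-one.

The chain O6, C7, C8, C10 of the first molecule has O6 and C10 as its two ends, and these are the atoms that meet the triple bond. Two bonds form, and none breaks. O6-C4 is a new bond, which pairs the oxygen with the carbon bearing the trifluoromethyl group. C10-C1 is the other new bond, which pairs the ketene carbon with the carbon bearing the hydrogen. The remaining changes are changes of bond order along the chain. O6-C7 drops to a single bond, C7-C8 rises to a double bond, and C8-C10 drops to a single bond. C4-C1 goes from a triple bond to a double bond. Between C10 and O3 the drawing shows a double bond on both sides.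

The product, `[O:3]=[c:10]1[cH:8][c:7](Cl)[o:6][c:4](C(F)(F)F)[cH:1]1`, holds a new six-membered ring with O6 as its one oxygen. C7 keeps its chlorine there, C4 keeps its trifluoromethyl group, and C10 is now a ring carbon bearing the carbonyl oxygen O3.

Both barriers count from the separated molecules, at B3LYP-D3(BJ)/def2-SVP in the gas phase, with geometries and harmonic frequencies of that level; in this class two molecules meet at the saddle point.

Zero-point energy is what a molecule's vibrations keep at absolute zero; a barrier takes in its change from starting point to saddle point.

The barrier goes from 18.9 kcal/mol in electronic energy to 19.6 kcal/mol with zero-point energy: by +0.7 kcal/mol.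

Four in five of 239 counted reactions of the class show a correction from +0.7 kcal/mol to +1.3 kcal/mol, median +1.0 kcal/mol.

A margin of 0.3 kcal/mol around the electronic barrier plus 1.0 kcal/mol took in at least four in five of these reactions: keep it for a further reaction.

Here: 18.9 kcal/mol plus 1.0 kcal/mol makes 19.9 kcal/mol, against 19.6 kcal/mol computed: 0.3 kcal/mol apart, inside the margin. On the same geometries the more reliable ωB97M-V/def2-TZVP gives this step an electronic barrier of 26.4 kcal/mol.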